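Start with what the forecaster could see, and what not. It had the drawn reactant `[H]/[N:8]=[C:1](\O)C(C)[CH:4]([OH:3])[CH:2]=C`, the drawn product `C=[CH:2][C:1](O)(C(C)[CH:4]=[O:3])[NH2:8]`, and the bonds that change. It had no energy, no length and no bond order from any calculation.

What do the drawings tell you? The vinyl carbon C2 is attached to the carbinol carbon C4 in the reactant and to C1 in the product. The hydrogen H3 sits on O3 in the reactant and on N8 in the product. Two bonds form, C1-C2 and N8-H3. Two bonds break, C4-C2 and O3-H3. The atoms H3, O3, C4, C2, C1 and N8 make up the ring of six reacting atoms.

How did the reasoning go from there? The forecaster reasoned that a whole carbon-carbon bond has to be given up, and it thought the new carbon-carbon bond and the hydrogen shift would pay back only part of the cost. It expected the new carbonyl group to supply the pull toward the product. The barrier should therefore lie above that of a plain proton transfer, the forecaster argued, and it expected it to lie below that of a purely thermal carbon shift. For the geometry, the forecaster pictured a stretched, partly made C1-C2 contact. It expected H3 to sit roughly midway between oxygen and nitrogen. The forecaster judged bond making and bond breaking to be in balance, and it assumed that the reaction would lean strongly to neither side. From this the forecaster concluded that the transition state should be central.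

Now to the calculation, and you begin with the geometry. In the optimised saddle point you find a C1-C2 distance of 2.14 Å at the transition state, to be set beside a C1-C2 distance of 1.52 Å at the product end of the path. On this carbon-carbon contact, the blind forecast of 2.20 Å for C1-C2 at the transition state came out 0.06 Å too long, which counts as a hit. Where is the hydrogen? The same structure has an N8-H3 distance of 1.05 Å and an O3-H3 distance of 1.75 Å. The forecast of 1.30 Å for N8-H3 came out 0.25 Å too long.

How far has each bond come? A word on terms: by bond order is meant the Wiberg bond order in the IAO basis, by charge the IAO charge, at B3LYP-D3(BJ)/def2-SVP. For the hydrogen, N8-H3 has covered 85% of the way to its product bond order at the transition state, and O3-H3 has covered 88% of the way to its product bond order. For the carbon skeleton, C1-C2 has covered 35% of the way to its product bond order, while C4-C2 has covered 51% of the way to its product bond order. As for the sequence, along the path N8-H3 changes before C1-C2, and along the path O3-H3 changes before C4-C2. Over the set, the four forming and breaking bonds have made 65% of their change in bond order on average at the transition state. Regarding the place of the saddle point on the path: the blind forecast that the transition state would be central does not hold: this is a late transition state.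

That leaves the energies, and you need a convention for them: unless something else is named, an energy here is an electronic energy at ωB97M-V/def2-TZVP on geometries from B3LYP-D3(BJ)/def2-SVP in the gas phase, and a barrier is counted from the minimum at the reactant end of the path. From reactant to product the calculation finds a 6.3 kcal/mol reaction energy in electronic energy between the minima at the two ends of the path at ωB97M-V/def2-TZVP//B3LYP-D3(BJ)/def2-SVP in the gas phase. How high is the climb? On the geometry's own level you get a barrier of 59.9 kcal/mol in electronic energy above the minimum at the reactant end of the path at B3LYP-D3(BJ)/def2-SVP in the gas phase. A second functional gives a barrier of 65.7 kcal/mol in electronic energy above the minimum at the reactant end of the path at M06-2X/def2-TZVP//B3LYP-D3(BJ)/def2-SVP in the gas phase. The third reading is a barrier of 64.7 kcal/mol in electronic energy above the minimum at the reactant end of the path at ωB97M-V/def2-TZVP//B3LYP-D3(BJ)/def2-SVP in the gas phase. The blind forecast of 34.0 kcal/mol for the barrier in electronic energy above the minimum at the reactant end of the path at ωB97M-V/def2-TZVP//B3LYP-D3(BJ)/def2-SVP in the gas phase came out 30.7 kcal/mol too low.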